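What would somebody think on seeing `C/[N:5]=[C:8](\N)[O:4][C:2](C)(C)C` beside `C[N:5]([C:8](N)=[O:4])[C:2](C)(C)C`? The forecaster thought of a shift of the tert-butyl group from oxygen to the imine nitrogen. Read off the drawn structures, C2-O4 breaks and C2-N5 forms. The reacting atoms C2, O4, C8 and N5 make a ring of four at the transition state.

What did that ring suggest about the barrier? The forecaster reasoned that a four-centre shift of a saturated carbon should be electronically unfavourable. It reasoned that the three methyl groups on the migrating carbon would stabilise positive charge. The forecaster pictured an ion-pair-like transition state, and it thought that this polar character would bring the barrier down. It also held that separating charge without a solvent would still be costly.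

What lengths would go with that picture? The forecaster expected both partial bonds to be long. It reasoned that a carbon-nitrogen bond should be the longer kind by nature, so it guessed the forming bond to be somewhat longer than the breaking one.

Where would the transition state stand between the two sides? The forecaster judged the product to be the more stable side. It expected both bonds to be extended to about the same degree, so it guessed a central transition state.

What does the saddle point look like in the calculation? The geometry shows C2-N5 at 2.48 Å and C2-O4 at 2.28 Å at the transition state.

How far has each bond changed there? A word on terms is needed: by bond order is meant the Wiberg bond order in the IAO basis, by charge the IAO charge, at B3LYP-D3(BJ)/def2-SVP on the data set's geometries. The calculation gives C2-N5 with a bond order of 0.23 at the transition state and C2-O4 with a bond order of 0.29. On the share of each: C2-N5 has made 24% of its change in bond order, and C2-O4 has made 68% of its change in bond order. C2-O4 is further along than C2-N5 at the transition state. For the pair, on average the two forming and breaking bonds stand at 46% of their change in bond order at the transition state.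

How is the charge spread over the ring? The calculation gives a charge of 0.30 e on C2, a charge of -0.56 e on O4 and a charge of -0.45 e on N5.

How high is the barrier? The convention comes before any energy: energies are given in electronic energy at B3LYP-D3/TZVP in the gas phase, unless something else is named, and a barrier is counted from the reactant as the data set optimised it on its own. The energies are the RGD1 data set's own, at B3LYP-D3/TZVP; the set assigned the saddle point to this reaction with a trained classifier and reports no path followed from it at a DFT level; bond orders and charges are ours, at B3LYP-D3(BJ)/def2-SVP on the data set's geometries. The calculation gives a barrier of 47.4 kcal/mol in electronic energy at B3LYP-D3/TZVP in the gas phase (above the reactant as the data set optimised it on its own).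

How do the two sides compare in energy? The calculation gives a reaction energy of -13.9 kcal/mol in electronic energy at B3LYP-D3/TZVP in the gas phase (between the molecules of the two sides, each as the data set optimised it on its own). For the way back it gives a reverse barrier of 61.3 kcal/mol in electronic energy at B3LYP-D3/TZVP in the gas phase (above the product as the data set optimised it on its own).

What became of the guesses? On the barrier, the blind forecast of 38.0 kcal/mol for the barrier in electronic energy at B3LYP-D3/TZVP in the gas phase (above the reactant as the data set optimised it on its own) came out 9.4 kcal/mol too low. On the forming bond, the blind forecast of 2.30 Å for C2-N5 at the transition state came out 0.18 Å too short. On the breaking bond, the forecast of 2.20 Å for C2-O4 came out 0.08 Å too short, which counts as a hit. On the position of the saddle point, the blind forecast that the transition state would be central holds: the saddle point is central.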